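As drawn, the reactant `CS[c:2]1[cH:5]cc[c:4]([O:1][CH2:7][CH:10]=[CH2:8])[cH:6]1` is a benzene ring that carries two substituents. An allyl ether group sits on C4 through O1, and a methylthio group sits on C2. The ring carbon C6 stands between these two positions, bonded to C4 on one side and to C2 on the other. The allyl chain runs from O1 through C7 and C10 to the terminal carbon C8. In the product `CS[C:2]1=[CH:5]C=C[C:4](=[O:1])[C@H:6]1[CH2:8][CH:10]=[CH2:7]` the chain is attached to C6 through C8, and O1 has become a carbonyl oxygen on C4. Two events define the step: C6-C8 forms and O1-C7 breaks. Along with them C4-O1 rises to a double bond, C7-C10 rises to a double bond, and C10-C8 drops to a single bond. At the transition state six of the labelled atoms make up a ring in a chair shape, while C5-C2 lies outside that ring.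

What would one expect from these structures alone? The forecaster reasoned that the methylthio group should feed electron density to C6 and so ease the new bond. It reasoned also that the allyl group would have to squeeze in between the oxygen and the sulfur substituent, which should offset part of that benefit. The forecaster judged that giving up the cyclic conjugation of the ring would be the main cost, and it reasoned from this to its value for the barrier. On the sequence, the forecaster thought the ether bond weak and easily stretched, so that its breaking should run ahead of carbon-carbon bond formation. The forecaster assumed an energetically unfavourable or roughly neutral step, so that the transition state should lie late. The forecaster pictured one transition state without an intermediate, so the path should run in a single stage.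

Before the path is followed, two conventions are needed: what follows is electronic energy at B3LYP-D3(BJ)/def2-SVP in the gas phase wherever nothing else is named, with each barrier counted from the minimum at the reactant end of the path, and the bond orders are of Wiberg's kind, in the IAO basis.

The place to look is the pair of distances from the allyl ends to O1 and C6 at the top of the profile: at 53% of the stretch of the path in which the bonds change the electronic energy at B3LYP-D3(BJ)/def2-SVP in the gas phase is 31.1 kcal/mol above the minimum at the reactant end of the path, with C6-C8 at 2.20 Å (bond order 0.36), O1-C7 at 2.08 Å (0.32). As for the saddle point, the transition state comes at 53% of the stretch of the path in which the bonds change. Regarding that location, the blind forecast that the transition state would be late does not hold: judged by how far the bond changes have come, the transition state is central. The climb itself appears in the calculation as a barrier in electronic energy above the minimum at the reactant end of the path at B3LYP-D3(BJ)/def2-SVP in the gas phase that comes to 31.1 kcal/mol. A single-point evaluation on the same geometries yields a barrier in electronic energy above the minimum at the reactant end of the path at ωB97M-V/def2-TZVP//B3LYP-D3(BJ)/def2-SVP in the gas phase that comes to 37.1 kcal/mol. The blind forecast of 31.0 kcal/mol for the barrier in electronic energy above the minimum at the reactant end of the path at B3LYP-D3(BJ)/def2-SVP in the gas phase lies 0.1 kcal/mol under the calculated value and counts as a hit.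

How do the two defining bonds relate along the way? O1-C7 is half changed at 41% of the stretch of the path in which the bonds change, whereas C6-C8 is half changed at 61% of that stretch. Turning to the sequence: the blind forecast that O1-C7 would change before C6-C8 along the path holds: along the path O1-C7 changes before C6-C8.

What remains to be inspected is the product end, where the attachment of C8 to the ring and the separation of C7 from the oxygen can be read directly: at 96% of the stretch of the path in which the bonds change the electronic energy at B3LYP-D3(BJ)/def2-SVP in the gas phase is 15.8 kcal/mol above the minimum at the reactant end of the path, with C6-C8 at 1.67 Å (bond order 0.86), O1-C7 at 2.44 Å (0.05). As to the overall form of the profile, the blind forecast that the path would run in one stage holds: the path runs in one stage.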